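Start with the reactant as drawn, `C[C:3](=[O:2])[C:4](=O)N[CH:9]=[O:5]`. C3 is a ketone carbon that carries a methyl group and the oxygen O2. Next to it sits C4, an amide carbonyl carbon with its own oxygen and a nitrogen. That nitrogen also carries the formyl group, whose carbon is C9 and whose oxygen is O5.

What has to happen to reach `C/[C-:3]=[O+:2]/[CH:9]1N[C:4](=O)[O:5]1`? C4-O5 forms, and C9-O2 forms as well. C4-C3 breaks. C9-O5, drawn double in the reactant, drops to a single bond. In the product C9, the nitrogen, C4 and O5 make a ring of four atoms. The methyl-bearing C3 is left with a formal negative charge, attached to the ring only through the positively charged O2. The reacting atoms C3, O2, C9, O5 and C4 form a ring of five atoms in the transition state.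

What would one expect from these structures alone? The forecaster judged the product to lie high above the reactant, and it reasoned that the transition state should therefore be late. The forecaster thought that O5 could add to C4 while the carbon-carbon bond was still holding. It reasoned that C4-C3 would give way only once C4 had become tetrahedral. The forecaster therefore expected C4-O5 to change before C4-C3, with the path running in two stages. The forecaster argued that cutting a carbon-carbon bond, closing a small ring and creating a divalent carbon without any help should give a very costly climb.

Two conventions are needed for the walk along the path. For the energies, energies are given in electronic energy at B3LYP-D3(BJ)/def2-SVP in the gas phase, unless something else is named, and a barrier is counted from the minimum at the reactant end of the path. For the bonds, by bond order is meant the Wiberg bond order in the IAO basis.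

Where do the three bonds stand at the reactant end of the stretch? The two oxygen atoms and their carbon partners are the thing to look at, beside the central carbon-carbon bond: 1% into the stretch of the path in which the bonds change, the electronic energy at B3LYP-D3(BJ)/def2-SVP in the gas phase stands at 30.6 kcal/mol above the minimum at the reactant end of the path; C4-O5 is 2.29 Å long (bond order 0.06), C9-O2 is 2.43 Å long (0.04), C4-C3 is 1.66 Å long (0.82).

Where along the stretch does the summit come? The calculation finds that the transition state comes at 71% of the stretch of the path in which the bonds change. On its position: the blind forecast that the transition state would be late holds: judged by how far the bond changes have come, the transition state is late.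

How high is that summit? The calculation gives a barrier of 86.5 kcal/mol in electronic energy above the minimum at the reactant end of the path at B3LYP-D3(BJ)/def2-SVP in the gas phase. On the same geometries a second treatment of the energy gives a barrier of 82.1 kcal/mol in electronic energy above the minimum at the reactant end of the path at ωB97M-V/def2-TZVP//B3LYP-D3(BJ)/def2-SVP in the gas phase. On the height: the blind forecast of 65.0 kcal/mol for the barrier in electronic energy above the minimum at the reactant end of the path at B3LYP-D3(BJ)/def2-SVP in the gas phase came out 21.5 kcal/mol too low.

Do the bonds change one by one? For the ring-closing contact at the amide carbon, C4-O5 is half changed at 45% of the stretch of the path in which the bonds change. For the carbon-carbon bond, C4-C3 is half changed at 57% of that stretch. For the contact at the formyl carbon, C9-O2 is half changed at 65% of that stretch. On the sequence: the blind forecast that C4-O5 would change before C4-C3 along the path has the numbers leaning for it: they put C4-O5 ahead, though not by enough on every measure for a firm call.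

Does the path divide into separate phases? On its shape: the forecast that the path would run in two stages does not hold: the path has a single stage.

What remains is the product end, where the four-membered ring and the link from O2 to C9 are the things to inspect: 98% into the stretch of the path in which the bonds change, the electronic energy at B3LYP-D3(BJ)/def2-SVP in the gas phase stands at 80.0 kcal/mol above the minimum at the reactant end of the path; C4-O5 is 1.42 Å long (bond order 0.89), C9-O2 is 1.48 Å long (0.84), C4-C3 is 2.60 Å long (0.06).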